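`CC(=O)[C:2](C)=[N+:8]=[N-:4].COC[C:6](C)=[S:3]`

Let us begin with the ring of five atoms in which the bonds change: C2, N8, N4, C6 and S3. We write the step on the board: `CC(=O)[C:2](C)=[N+:8]=[N-:4].COC[C:6](C)=[S:3]>>COC[C@@:6]1(C)[N:4]=[N:8][C@@:2](C)(C(C)=O)[S:3]1`. As drawn, from left to right, this step is a 1,3-dipolar cycloaddition of a diazo compound to a thiocarbonyl group. C2 carries a methyl group and the carbonyl group, and C6 carries a methyl group and a methoxymethyl group. Two bonds form, C2-S3 and N4-C6. C2-N8 drops to a single bond. S3-C6 drops to a single bond.

How high is the barrier at this saddle point? Which kind of energy do we quote, and from which zero do we count?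

We need a convention on the board: unless something else is named, barriers are counted from the separated molecules and given in electronic energy, in the gas phase, at ωB97M-V/def2-TZVP//B3LYP-D3(BJ)/def2-SVP. On that footing the calculation places the step at a barrier that comes to 6.9 kcal/mol above the separated molecules, in electronic energy at ωB97M-V/def2-TZVP//B3LYP-D3(BJ)/def2-SVP in the gas phase.

Now we go through the kinds of energy. With zero-point energy we reach a barrier that comes to 8.1 kcal/mol above the separated molecules, in electronic energy with zero-point energy at ωB97M-V/def2-TZVP//B3LYP-D3(BJ)/def2-SVP in the gas phase. Enthalpy brings us to a barrier that comes to 7.5 kcal/mol above the separated molecules, in enthalpy at ωB97M-V/def2-TZVP//B3LYP-D3(BJ)/def2-SVP in the gas phase. For free energy we arrive at a barrier that comes to 22.3 kcal/mol above the separated molecules, in free energy (harmonic, 1 atm) at ωB97M-V/def2-TZVP//B3LYP-D3(BJ)/def2-SVP in the gas phase.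

The treatment of low modes after Grimme gives each vibration an entropy between that of a harmonic oscillator and that of a free rotor, closer to the rotor the softer the vibration, while zero-point energy and enthalpy stay harmonic. With that treatment we have a barrier that comes to 22.6 kcal/mol above the separated molecules, in free energy (low modes after Grimme, 1 atm) at ωB97M-V/def2-TZVP//B3LYP-D3(BJ)/def2-SVP in the gas phase. Swapping the standard state takes us to a barrier that comes to 20.7 kcal/mol above the separated molecules, in free energy (low modes after Grimme, 1 M) at ωB97M-V/def2-TZVP//B3LYP-D3(BJ)/def2-SVP in the gas phase. The harmonic treatment in that standard state stands at a barrier that comes to 20.4 kcal/mol above the separated molecules, in free energy (harmonic, 1 M) at ωB97M-V/def2-TZVP//B3LYP-D3(BJ)/def2-SVP in the gas phase.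

Next comes the zero. The two partners also form a complex, a starting point of its own. From there the calculation shows a barrier that comes to 14.0 kcal/mol above the complex of the two partners, in electronic energy at ωB97M-V/def2-TZVP//B3LYP-D3(BJ)/def2-SVP in the gas phase. On the same footing, with the low modes treated as we just described, we write down a barrier that comes to 16.2 kcal/mol above the complex of the two partners, in free energy (low modes after Grimme, 1 atm) at ωB97M-V/def2-TZVP//B3LYP-D3(BJ)/def2-SVP in the gas phase.

How far apart do the two zeros lie? Counted from the complex of the two partners the barrier in electronic energy at B3LYP-D3(BJ)/def2-SVP in the gas phase is 9.1 kcal/mol higher than counted from the separated molecules. The depth of the complex is no sharp number here: in a double-zeta basis close partners borrow each other's basis functions, and that lowers both the complex and the transition state by a few kcal/mol against the separated molecules.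

Where does the step lead? The path has a reaction energy that comes to -13.1 kcal/mol between the minima at the two ends of the path, in electronic energy at B3LYP-D3(BJ)/def2-SVP in the gas phase. The path has a reaction energy that comes to -20.8 kcal/mol between the minima at the two ends of the path, in electronic energy at ωB97M-V/def2-TZVP//B3LYP-D3(BJ)/def2-SVP in the gas phase.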